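What becomes of the atoms in this step, and what does its reaction energy come to?

Let us begin with the groups on and next to the reacting atoms, as the drawing has them: `C[N-:6][N+:5]#[C:9]C(F)(F)F.COC[CH:4]=[CH2:2]>>COC[C@@H:4]1[C:9](C(F)(F)F)=[N:5][N:6](C)[CH2:2]1`. As drawn, from left to right, this step is a 1,3-dipolar cycloaddition of a nitrile imine to an alkene.

The nitrile imine `C[N-:6][N+:5]#[C:9]C(F)(F)F` offers a chain of three reacting atoms: N6, N5 and C9. N6 bears a methyl group and the formal negative charge. N5 bears the formal positive charge and carries no substituent. C9 bears a trifluoromethyl group and is joined to N5 by a triple bond. The alkene `[CH2:2]=[CH:4]COC` has its double bond between C4 and C2. C2 is a methylene end, while C4 carries one hydrogen and a methoxymethyl group, in which the ether oxygen stands one carbon away from C4.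

The product side holds a single molecule, `COC[C@H:4]1[CH2:2][N:6](C)[N:5]=[C:9]1C(F)(F)F`, with a ring of five atoms. Two bonds are new in it. C9-C4 forms between the carbon end of the nitrile imine and the substituted carbon of the alkene. N6-C2 forms between the nitrogen end and the methylene end. C9-N5 drops to a double bond, and C4-C2 drops to a single bond. The formal charges on N6 and N5 are gone from the product as drawn. C4 is now a stereocentre, drawn with one configuration.

The class is one in which two molecules become one; for both reaction energies the reactant side's energy is taken off the product side's: a difference between the separate, relaxed molecules of the two sides; the level is B3LYP-D3(BJ)/def2-SVP in the gas phase, for geometries and harmonic frequencies too. In electronic energy the reaction energy is -71.8 kcal/mol, with zero-point energy -66.5 kcal/mol: this step's correction comes to +5.3 kcal/mol. The correction is a change in zero-point energy, the energy that every vibration keeps even at absolute zero: two molecules end as one, so free motion has turned into further vibrations, and the product side holds more zero-point energy. Taking every class together, over 22,029 computed steps in which two molecules become one, none larger than 28 non-hydrogen atoms, +4.5 kcal/mol is the median correction, and from +3.4 kcal/mol to +5.6 kcal/mol lie four in five; a step of an unknown class can go by this: add 4.5 kcal/mol to its electronic reaction energy, give or take 1.1 kcal/mol. That count is mostly of cycloadditions, though, and a whole class of any kind can lie outside its margin. In this one class 324 steps are counted: median correction +5.7 kcal/mol, four fifths of them between +4.5 kcal/mol and +6.3 kcal/mol; the step told here stands inside that range. The class's rule gives a further step's reaction energy with zero-point energy as its electronic reaction energy plus 5.7 kcal/mol, give or take 1.2 kcal/mol, that range's farthest reach from its median; what the margin covers is the correction's spread, not the error of a reaction energy. For this step the count of molecules alone leads to -67.3 kcal/mol, the calculation to -66.5 kcal/mol: a gap of 0.8 kcal/mol, inside the count's margin of 1.1 kcal/mol. The class's rule yields -71.8 kcal/mol plus 5.7 kcal/mol, that is -66.1 kcal/mol, and leaves 0.4 kcal/mol to the computed -66.5 kcal/mol: inside the class's margin of 1.2 kcal/mol; here the class's rule comes nearer.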